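Bonds to make and break, reading `C[C:4]#[N+:9][CH2-:2].C[C:8]1=[CH:5]C1>>C[C:4]1=[N:9][CH2:2][C@:8]2(C)C[C@H:5]12`: C4-C5 and C2-C8 form, C5-C8 drops to a single bond, and nothing breaks outright. As drawn, from left to right, this step is a 1,3-dipolar cycloaddition of a nitrile ylide to an alkene.

The ylide `[CH2-:2][N+:9]#[C:4]C` is a chain of three atoms, C4, N9 and C2. C4 carries a methyl group and is triple-bonded to the nitrogen N9, which holds the formal positive charge. C2 is a methylene end, bonded to N9, and holds the formal negative charge. The alkene `C[C:8]1=[CH:5]C1` is a cyclopropene: a three-membered ring of C8, C5 and one methylene carbon, with the double bond C5-C8 inside the ring. C8 bears a methyl group and C5 bears a single hydrogen, and that makes the two alkene carbons different.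

The two ends of the chain pair off with the two alkene carbons in one particular way. C4, the end with the methyl group, bonds to C5, the alkene carbon with the hydrogen. C2, the methylene end, bonds to C8, the alkene carbon with the methyl group.

The product `C[C:4]1=[N:9][CH2:2][C@:8]2(C)C[C@H:5]12` has a new five-membered ring of C4, N9, C2, C8 and C5, fused along C5-C8 to the intact three-membered ring. The nitrogen has lost its formal charge and has a double bond to C4, which keeps its methyl group. C2 is now a ring methylene, C8 a carbon with no hydrogen, and C5 keeps its hydrogen; both C8 and C5 are drawn as stereocentres.

Barriers from the complex of the two partners, in electronic energy, in the gas phase, on geometries optimised at B3LYP-D3(BJ)/def2-SVP. Counted from the separated molecules this step's barrier at B3LYP-D3(BJ)/def2-SVP is 1.6 kcal/mol: the two first bind to a complex 4.2 kcal/mol below them, and it is from that complex that the climb to the saddle point starts; so the barriers here count from it. One caution: in a basis of this size each partner borrows the other's basis functions once the two are close, which lowers the complex and the transition state by a few kcal/mol against the separated molecules (basis-set superposition). Between B3LYP-D3(BJ)/def2-SVP and ωB97M-V/def2-TZVP this step's barrier moves by +1.6 kcal/mol: from 5.8 kcal/mol to 7.4 kcal/mol. Over 193 steps of the class, computed alike, that change has a median of +1.3 kcal/mol; its middle eight tenths run from +0.5 kcal/mol to +1.9 kcal/mol: this step lies inside that span. For a next step of this class computed alike: add the class's median to the barrier at B3LYP-D3(BJ)/def2-SVP and allow for 0.8 kcal/mol: in eight of ten or more of these steps the sum lay that near the barrier at ωB97M-V/def2-TZVP. On this step itself 5.8 kcal/mol with the median added gives 7.1 kcal/mol, 0.3 kcal/mol from the 7.4 kcal/mol at ωB97M-V/def2-TZVP: within that allowance; without the median added the miss is 1.6 kcal/mol; this step is one of the 193 steps counted.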